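`C[C:7]1=[CH:4][CH:3]=[CH:2][C@@H:1]1[SiH3:5]`

Si5-C2 has to be made and Si5-C1 has to be broken in `C[C:7]1=[CH:4][CH:3]=[CH:2][C@@H:1]1[SiH3:5]>>C[C:7]1=[CH:1][C@@H:2]([SiH3:5])[CH:3]=[CH:4]1`. As drawn, from left to right, this step is a [1,5]-sigmatropic shift of a silyl group around a cyclopentadiene ring.

Read the reactant ring atom by atom. Five carbons close it: C1, C2, C3, C4 and C7. C1 carries the silyl group and one hydrogen, and it is the one ring carbon with four single bonds. C7 carries the methyl group and no hydrogen. C2, C3 and C4 each carry one hydrogen. The drawn double bonds are C2-C3 and C4-C7, and the single bond C3-C4 joins them.

In the product the ring still has five carbons, and the methyl group still stands on C7. The silyl group now stands on C2, the neighbour of C1. C2 has become the carbon with four single bonds, and C1 is a carbon with one hydrogen and a double bond. C1-C7 rises to a double bond and C3-C4 rises to a double bond, while C2-C3 drops to a single bond and C4-C7 drops to a single bond. C1 is a stereocentre in the reactant, and C2 is one in the product.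

The drawing leaves open the shape of the path, the place of the transition state and the height of the barrier. Each is taken up in turn. Throughout, energies are given in electronic energy at B3LYP-D3(BJ)/def2-SVP in the gas phase, unless something else is named, and a barrier is counted from the minimum at the reactant end of the path. Also, the bond orders are of Wiberg's kind, in the IAO basis.

Take the distances from Si5 to C2 and to C1. At 3% of the stretch of the path in which the bonds change the electronic energy at B3LYP-D3(BJ)/def2-SVP in the gas phase is 3.3 kcal/mol above the minimum at the reactant end of the path, with Si5-C2 at 2.53 Å (bond order 0.08), Si5-C1 at 1.94 Å (0.78).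

How many stages does the path have? The path has a single stage.

Where does the transition state lie? The transition state comes at 46% of the stretch of the path in which the bonds change. Judged by how far the bond changes have come, the transition state is central.

How high is the barrier? The calculation gives a barrier in electronic energy above the minimum at the reactant end of the path at B3LYP-D3(BJ)/def2-SVP in the gas phase that comes to 14.9 kcal/mol. Beside it stands a barrier in electronic energy above the minimum at the reactant end of the path at ωB97M-V/def2-TZVP//B3LYP-D3(BJ)/def2-SVP in the gas phase that comes to 13.5 kcal/mol.

Where along the path is Si5-C2 half changed, and where Si5-C1? Si5-C2 is half changed at 45% of the stretch of the path in which the bonds change, and Si5-C1 is half changed at 46% of that stretch.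

Now return to Si5 and its two carbons, C2 and C1. At 75% of the stretch of the path in which the bonds change the electronic energy at B3LYP-D3(BJ)/def2-SVP in the gas phase is 7.4 kcal/mol above the minimum at the reactant end of the path, with Si5-C2 at 1.96 Å (bond order 0.74), Si5-C1 at 2.43 Å (0.12). The point at 75% of that stretch is not the path's end: its energy stands 7.3 kcal/mol above the minimum at the product end of the path. The step has a reaction energy of 0.1 kcal/mol in electronic energy between the minima at the two ends of the path at B3LYP-D3(BJ)/def2-SVP in the gas phase.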